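What has to happen to the bonds in `[CH:3]#[N+:2][O-:8].CO[C:4]1=[CH:6]CCCC1>>CO[C@@:4]12CCCC[C@@H:6]1[O:8][N:2]=[CH:3]2`, and what barrier does the step carry?

C3-C4 and O8-C6 are the two bonds to be made, and the drawing shows no bond that breaks outright. As drawn, from left to right, this step is a 1,3-dipolar cycloaddition of a nitrile oxide to an alkene.

Take the two molecules one at a time. In `[CH:3]#[N+:2][O-:8]` three atoms are linked in a chain: C3, N2, O8. C3 bears one hydrogen and a triple bond to N2. N2 carries the formal positive charge and O8 the formal negative charge, with a single bond between them. In `CO[C:4]1=[CH:6]CCCC1` a six-membered ring of carbon atoms holds one double bond, C4-C6. C4 bears the methoxy group, joined through its oxygen, and C6 bears one hydrogen. Four methylene groups lead round the ring from C6 back to C4.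

Now the changes. C3, the carbon end of the nitrile oxide, attaches to C4, and O8, its oxygen end, attaches to C6. C3-N2 drops to a double bond. C4-C6 drops to a single bond. N2-O8 is drawn single on both sides of the arrow. At the saddle point the reacting atoms form a ring of five atoms: C3, N2, O8, C6 and C4.

The product is `CO[C@:4]12[CH:3]=[N:2][O:8][C@H:6]1CCCC2`. New in it is a five-membered ring with oxygen and nitrogen as neighbours, fused to the carbon ring along C4-C6, and the formal charges are gone. C4 now bears the methoxy group and C3, while C6 bears its hydrogen and O8.

On geometries from B3LYP-D3(BJ)/def2-SVP throughout: electronic energies in the gas phase, with barriers from the separated molecules. Between M06-2X/def2-TZVP and ωB97M-V/def2-TZVP this step's barrier moves by -2.8 kcal/mol: from 23.1 kcal/mol to 20.3 kcal/mol. Its class, 1,453 steps computed alike, has a median of -3.1 kcal/mol for that change, with eight of ten from -3.7 kcal/mol to -2.2 kcal/mol: this step lies inside that span. For a next step of this class computed alike: add the class's median to the barrier at M06-2X/def2-TZVP and allow for 0.9 kcal/mol: so near the sum came to the barrier at ωB97M-V/def2-TZVP in eight of ten or more of these steps. For this step the sum is 20.0 kcal/mol and the barrier at ωB97M-V/def2-TZVP 20.3 kcal/mol: 0.3 kcal/mol apart, within the allowance.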